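At the reactant end of the path every bond stands as drawn on the left of this scheme: `Clc1ccc([N:3]=[N+:8]=[N-:1])cc1.C[C:2]#[C:6]C(F)F>>C[c:2]1[n:1][n:8][n:3](-c2ccc(Cl)cc2)[c:6]1C(F)F`. The step drawn here, read from left to right, is a 1,3-dipolar cycloaddition of an azide to an alkyne. The azide holds a chain of three nitrogen atoms: N3 is bonded to the chlorophenyl ring, N8 in the middle carries the formal positive charge, and N1 at the other end carries the formal negative charge. The chlorine stands para to N3 on that ring. The alkyne holds the triple bond C6-C2; C2 bears a methyl group, and C6 bears a difluoromethyl group. The two alkyne carbons carry different groups, so the two ends of the alkyne are distinct, and so are the two ends of the azide. The scheme pairs them in one way: N3 with C6, and N1 with C2. Two bonds form, N3-C6 and N1-C2. N8 takes part in neither new bond and remains bonded to N3 and N1. The structure on the right of the scheme has a five-membered ring and shows no formal charges. The methyl group and the difluoromethyl group stand on neighbouring ring atoms, and the chlorophenyl ring stands on the ring nitrogen next to the carbon with the difluoromethyl group.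

Unless something else is named, an energy here is an electronic energy at B3LYP-D3(BJ)/def2-SVP in the gas phase and a barrier is counted from the complex of the two partners. The bond orders are of Wiberg's kind, in the IAO basis. The atoms to look at are N3, C6, N1 and C2. 24% into the stretch of the path in which the bonds change, the electronic energy at B3LYP-D3(BJ)/def2-SVP in the gas phase stands at 18.5 kcal/mol above the complex of the two partners; N3-C6 is 2.27 Å long (bond order 0.20), N1-C2 is 2.20 Å long (0.24). Where does the transition state lie? The transition state lies at 30% of the stretch of the path in which the bonds change. How high does the energy stand there? The calculation finds a barrier of 18.9 kcal/mol above the complex of the two partners, in electronic energy at B3LYP-D3(BJ)/def2-SVP in the gas phase. Beside it stands a barrier of 23.1 kcal/mol above the complex of the two partners, in electronic energy at ωB97M-V/def2-TZVP//B3LYP-D3(BJ)/def2-SVP in the gas phase. How far have the bond changes come at that point? Judged by how far the bond changes have come at the transition state, 22% on average (under 40% early, over 60% late), the transition state is early; the per cent of the stretch says where it lies on the way, which is another measure. Along the path the bonds change in one stage. What lengths and bond orders do N3-C6 and N1-C2 show beyond the transition state? 74% into the stretch of the path in which the bonds change, the electronic energy at B3LYP-D3(BJ)/def2-SVP in the gas phase stands at 15.6 kcal/mol below the complex of the two partners; N3-C6 is 1.78 Å long (bond order 0.84), N1-C2 is 1.51 Å long (1.06). At 74% of that stretch the path is not yet at its end: the energy there lies 48.9 kcal/mol above the minimum at the product end of the path. The step has a reaction energy that comes to -64.5 kcal/mol between the minima at the two ends of the path, in electronic energy at B3LYP-D3(BJ)/def2-SVP in the gas phase.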